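The bonds to be made and broken are read from the labelled reaction `FC(F)(F)[C:3]#[N+:8][S-:5].C[C:2](c1ncco1)=[O:6]>>C[C@:2]1(c2ncco2)[S:5][N:8]=[C:3](C(F)(F)F)[O:6]1`. The step drawn here, read from left to right, is a 1,3-dipolar cycloaddition of a nitrile sulfide to a carbonyl group. Two bonds form, C3-O6 and S5-C2. C3-O6 joins the nitrile carbon to the carbonyl oxygen, and S5-C2 joins the terminal sulfur to the carbonyl carbon. O6-C2 drops to a single bond, and C3-N8, drawn as a triple bond in the nitrile sulfide, is drawn as a double bond in the product.

The nitrile sulfide, `FC(F)(F)[C:3]#[N+:8][S-:5]`, presents a chain of C3, N8 and S5, with N8 in the middle and C3 and S5 as its two ends. N8 carries the formal positive charge and S5 the formal negative charge. C3 bears a trifluoromethyl group as its sole substituent, and S5 bears no substituent at all.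

The carbonyl compound, `C[C:2](=[O:6])c1ncco1`, is a ketone. Its carbonyl carbon C2 bears a methyl group and an oxazole ring. That ring is attached through the ring carbon standing between the ring nitrogen and the ring oxygen, so both of these heteroatoms lie two bonds from C2. O6 is bonded to C2 alone. The methyl group, the oxazole ring and the trifluoromethyl group contribute no bond to the list of those that change; they ride along as substituents on C2 and C3.

The product, `C[C@@:2]1(c2ncco2)[O:6][C:3](C(F)(F)F)=[N:8][S:5]1`, is neutral as drawn, with no formal charge at N8 or S5. It contains a new five-membered ring. Going round that ring, the atoms run C2, S5, N8, C3, O6 and back to C2. The nitrile sulfide supplies three of these ring members and the carbonyl group supplies two. C3 now has the trifluoromethyl group, O6 and N8 as its neighbours. C2 now has four different neighbours, namely the methyl group, the oxazole ring, O6 and S5, and it is drawn as a stereocentre of one configuration.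

Counted from the complex of the two partners, the energies are electronic, at B3LYP-D3(BJ)/def2-SVP in the gas phase; how far a bond has come is measured by the share made of its change in Wiberg bond order from end to end of the path. 10.6 kcal/mol up to the saddle point, -25.2 kcal/mol from end to end of the path. At the saddle point C3-O6 measures 1.87 Å (bond order 0.36) and S5-C2 measures 2.87 Å (bond order 0.22). The 56 steps of its class, computed alike, have a median of 32% for how far the two forming bonds have come at the saddle point, and eight of ten lie between 29% and 34%; here it is 29% on the mean: this step lies at the lower edge of that span, within a point of its end. Cut in two at their median reaction energy, -23.5 kcal/mol, these steps stand so: the more downhill half has its saddle points at a median of 31%, the other half at 32%: within a point of each other: in this class the two halves do not part; this step is of the more downhill half. Its class beside two others computed alike, in the order of their median reaction energies; each gives that median and the median of how far the bonds have come at the saddle points: a 1,3-dipolar cycloaddition of a nitrile ylide to an imine, 31 steps: -57.1 kcal/mol, 26%; this step's class, 56 steps: -23.5 kcal/mol, 32%; a 1,5-electrocyclisation of a vinyldiazo compound to a 3H-pyrazole, 73 steps: -2.4 kcal/mol, 41%. A next step of this step's class has 3 points to allow for around the class's median: eight of ten or more of its steps keep within that. For steps of this kind the more reliable ωB97M-V/def2-TZVP puts the reaction energy about 13 kcal/mol lower than B3LYP-D3(BJ)/def2-SVP does, which would make it about -38 kcal/mol for this step. At ωB97M-V/def2-TZVP the median reaction energy for this step's class would be about -36 kcal/mol in place of -23.5 kcal/mol. At ωB97M-V/def2-TZVP the median reaction energy for the 1,5-electrocyclisation of a vinyldiazo compound to a 3H-pyrazole would be about -9 kcal/mol in place of -2.4 kcal/mol.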